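In `C[N-:1][N+:9]#[C:5]C(F)(F)F` the chain N1, N9, C5 carries a methyl group on N1 and a trifluoromethyl group on C5. In `C[C:3]([N+](=O)[O-])=[CH2:7]` the alkene carbon C3 bears a methyl and a nitro group, while C7 is a bare methylene end. The new bonds C5-C3 and N1-C7 form, and the product `C[N:1]1[CH2:7][C@@:3](C)([N+](=O)[O-])[C:5](C(F)(F)F)=[N:9]1` holds a ring of five atoms with a quaternary carbon at C3.

The forecaster reasoned that the trifluoromethyl group pulls electron density out of the three-atom partner and that the nitro group does the same to the alkene. It reasoned that the two partners are therefore electronically mismatched. The forecaster thought that joining the substituted ends would add to the cost, so the barrier should lie above what is usual for this kind of addition. For the reaction energy the forecaster argued that two pi bonds are traded for two sigma bonds, so a large release should result. It expected the quaternary carbon and the lost conjugation of the nitro group to trim that release slightly.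

A convention comes before any value: energies are given in electronic energy at ωB97M-V/def2-TZVP//B3LYP-D3(BJ)/def2-SVP in the gas phase, unless something else is named, and a barrier is counted from the separated molecules. The saddle point, where the reacting atoms form a ring of five atoms, stands at a barrier of 6.4 kcal/mol in electronic energy above the separated molecules at ωB97M-V/def2-TZVP//B3LYP-D3(BJ)/def2-SVP in the gas phase. The blind forecast of 15.0 kcal/mol for the barrier in electronic energy above the separated molecules at ωB97M-V/def2-TZVP//B3LYP-D3(BJ)/def2-SVP in the gas phase came out 8.6 kcal/mol too high. Across the whole step the calculation finds a reaction energy of -70.5 kcal/mol in electronic energy between the separate, relaxed molecules of the two sides at ωB97M-V/def2-TZVP//B3LYP-D3(BJ)/def2-SVP in the gas phase. On the energy released, the blind forecast of -50.0 kcal/mol for the reaction energy in electronic energy between the separate, relaxed molecules of the two sides at ωB97M-V/def2-TZVP//B3LYP-D3(BJ)/def2-SVP in the gas phase came out 20.5 kcal/mol too high.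

The same saddle point can be quoted in other kinds of energy. With the vibrational ground level included, going from electronic energy to electronic energy with zero-point energy at B3LYP-D3(BJ)/def2-SVP in the gas phase moves the barrier, counted from the separated molecules, by 1.0 kcal/mol, which counts as about the same. One step on, going from electronic energy to enthalpy at B3LYP-D3(BJ)/def2-SVP in the gas phase moves the barrier, counted from the separated molecules, by 0.5 kcal/mol, which counts as about the same. The next step is of another size: going from electronic energy to free energy (harmonic, 1 atm) at B3LYP-D3(BJ)/def2-SVP in the gas phase raises the barrier, counted from the separated molecules, by 15.3 kcal/mol. With the low modes treated after Grimme the result is a barrier of 21.6 kcal/mol in free energy (low modes after Grimme, 1 atm) above the separated molecules at ωB97M-V/def2-TZVP//B3LYP-D3(BJ)/def2-SVP in the gas phase. The standard state of a free energy names the concentration or pressure to which every species is referred, and for dissolved species the convention is one mole per litre. In that standard state the harmonic treatment yields a barrier of 19.8 kcal/mol in free energy (harmonic, 1 M) above the separated molecules at ωB97M-V/def2-TZVP//B3LYP-D3(BJ)/def2-SVP in the gas phase.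

The starting point of the count remains. Before they react the two partners form a complex, and from it the climb is a barrier of 12.7 kcal/mol in electronic energy above the complex of the two partners at ωB97M-V/def2-TZVP//B3LYP-D3(BJ)/def2-SVP in the gas phase.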